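Which bonds have to be made and broken on the way across `C/[N:4]=[C:2](\CC#N)[O:9][c:5]1ccccc1>>C[N:4]([C:2](CC#N)=[O:9])[c:5]1ccccc1`?

As drawn, from left to right, this step is a Chapman rearrangement.

One bond forms and one breaks. C5-N4 forms, between C5, the ring carbon through which the phenyl group is attached, and the nitrogen N4. C5-O9 breaks, and with it the phenyl group leaves the oxygen O9. Two more bonds stay in place and change their order. O9-C2 rises to a double bond, and C2-N4 drops to a single bond.

What is the molecule on the left? It is an aryl imidate. N4 is joined to C2 by a double bond and carries a methyl group. C2 has three neighbours: N4, O9 and the methylene carbon of a cyanomethyl group. O9 has two neighbours, C2 and C5, and it links the central carbon to the phenyl ring by single bonds.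

What is the molecule on the right? It is a tertiary amide. N4 now has three neighbours, all joined by single bonds: the methyl carbon, C5 of the phenyl ring and C2. C2 carries O9 as a carbonyl oxygen, along with N4 and the cyanomethyl group. O9 has C2 as its one neighbour.

Which groups sit on the reacting atoms and stay as they are? The methyl group sits on N4 on both sides of the reaction. The cyanomethyl group sits on C2 on both sides, with its methylene carbon bonded to C2 and its cyano group at the far end. The remaining carbons of the phenyl ring are bonded to C5 on both sides, and the ring is unsubstituted.

Which atoms take part in the change of bonds? There are four: C2, N4, O9 and C5. They form the chain that runs from N4 through C2 and O9 to C5 on the left.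

Energies are electronic, at B3LYP-D3(BJ)/def2-SVP in the gas phase, counted from the minimum at the reactant end of the path; how far a bond has come means the share made of its change in Wiberg bond order between the path's two ends. The barrier comes to 42.5 kcal/mol, the reaction energy to -19.2 kcal/mol. At the saddle point C5-N4 measures 1.89 Å (bond order 0.47) and C5-O9 measures 1.76 Å (bond order 0.52). There the two forming and breaking bonds have come 47% of their way on the mean; in its class, 111 steps computed alike, the median is 46% and eight of ten lie between 45% and 47%: this step lies at the upper edge of that span, within a point of its end. Up to a reaction energy of -18.7 kcal/mol, their median, these steps make up the more downhill half, with saddle points at a median of 46%; the other half at 46%: within a point of each other: in this class the two halves do not part; this step is of the more downhill half. Three classes computed alike, in the order of their median reaction energies, each with that median and with the median of how far the bonds have come at its saddle points: a Curtius rearrangement, 205 steps: -47.6 kcal/mol, 34%; this step's class, 111 steps: -18.7 kcal/mol, 46%; a loss of dihydrogen from a five-membered ring (a 1,4-elimination across the ring), 159 steps: +9.0 kcal/mol, 47%. On a next step of this step's class allow for one point to either side of the class's median: eight of ten or more of its steps lie within that. At the more reliable ωB97M-V/def2-TZVP the median reaction energy for the Curtius rearrangement would be about -56 kcal/mol in place of -47.6 kcal/mol.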